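Which groups sit at the reacting atoms of `C/[C:4](=[CH:3]/O)[NH:2]O.[NH:1]=[CH2:5]>>C/[C:4]([CH:3](O)[CH2:5][NH2:1])=[N:2]\O`? A methyl group sits on C4, a hydroxyl group on C3, and a second hydroxyl group on N2.

This step is classed by the bonds that change in it: a carbon-carbon bond forms, a hydrogen-nitrogen bond forms, a hydrogen-nitrogen bond breaks, a carbon-nitrogen single bond becomes a double bond, a carbon-carbon double bond becomes a single bond and a carbon-nitrogen double bond becomes a single bond; the other members are steps that start from two molecules, taken from a public data set and computed anew, that share this pattern. For the class it counts which bonds change and which of them share an atom, nothing else in the molecules; no member has more than 10 non-hydrogen atoms.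

What does each molecule bring to the step? In the first molecule, C3 is doubly bonded to C4, and C4 carries N2 by a single bond. C3 also bears one hydrogen, and N2 bears H2. The second molecule has just two heavy atoms: N1 is doubly bonded to C5, N1 bears one hydrogen, and C5 bears two.

Which bonds change between these atoms? C3-C5 forms and joins the two molecules carbon to carbon. H2 passes from one nitrogen to the other: N2-H2 breaks and N1-H2 forms. C3-C4 drops to a single bond, C4-N2 rises to a double bond, and C5-N1 drops to a single bond.

What shape do the reacting atoms take at the saddle point? C3, C4, N2, H2, N1 and C5 form a ring of six atoms there.

What is new in the product `C/[C:4](=[N:2]\O)[CH:3](O)[CH2:5][NH2:1]`? C3 now bears C5 beside its hydroxyl group, C5 is a methylene carbon, and N1 ends the chain with two hydrogens.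

Geometries from B3LYP-D3(BJ)/def2-SVP; on them electronic energies in the gas phase, barriers from the separated molecules. At B3LYP-D3(BJ)/def2-SVP this step's barrier is 6.6 kcal/mol, at ωB97M-V/def2-TZVP 14.6 kcal/mol: a move by +8.0 kcal/mol. For that change the class's median is +8.2 kcal/mol over 34 steps computed alike; eight of ten lie between +6.6 kcal/mol and +9.2 kcal/mol; this step lies inside that span. What carries over to a next step computed alike is the barrier at B3LYP-D3(BJ)/def2-SVP plus the class's median, with an allowance of 1.6 kcal/mol, as an estimate of the barrier at ωB97M-V/def2-TZVP: the sum lay that near in eight of ten or more of the steps counted. If nothing is added, this step's barrier at B3LYP-D3(BJ)/def2-SVP is 8.0 kcal/mol off the one at ωB97M-V/def2-TZVP; once the median is added the distance is 0.2 kcal/mol (the sum: 14.8 kcal/mol): within the allowance. This step belongs to the 34 steps counted.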